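In the reaction `C/[N+:6]([CH2-:4])=[CH:2]\C#N.COC[CH:7]=[CH2:5]>>COC[C@H:7]1[C@H:2](C#N)[N:6](C)[CH2:4][CH2:5]1`, what is each molecule, and which bonds between the labelled atoms are new or gone on the product side?

As drawn, from left to right, this step is a 1,3-dipolar cycloaddition of an azomethine ylide to an alkene.

C2 of the ylide `C/[N+:6]([CH2-:4])=[CH:2]\C#N` carries the cyano group and one hydrogen, and its neighbour N6 carries a methyl group and a formal positive charge. On the other side of N6 stands C4, a methylene end with a formal negative charge. The alkene `COC[CH:7]=[CH2:5]` has the methoxymethyl group and one hydrogen on C7, while C5 is its terminal carbon, with two hydrogens. The product `COC[C@@H:7]1[CH2:5][CH2:4][N:6](C)[C@H:2]1C#N` is a neutral, saturated five-membered ring of four carbons and one nitrogen. Two bonds are new on the product side: C2-C7 forms and C4-C5 forms. C7-C5 drops to a single bond. The carbon-nitrogen double bond of the ylide is gone, and a single bond stands in its place. In the ring, N6 is bonded to C2 and C4, and C7 lies between C2 and C5. C2 and C7 are each drawn with a defined configuration, and C4 and C5 are ring methylene carbons.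

Only the level of the energy changes: the geometries are those of B3LYP-D3(BJ)/def2-SVP; electronic energies in the gas phase are used throughout; a reaction energy is the difference between the separate, relaxed molecules of the two sides. The reaction energy of this step is -53.3 kcal/mol at B3LYP/def2-SVP, -60.7 kcal/mol at B3LYP-D3(BJ)/def2-SVP: a shift of -7.4 kcal/mol. In this class, with 449 steps counted, the same change of level shifts the reaction energy by -8.0 kcal/mol in the median, by -9.3 kcal/mol to -6.5 kcal/mol in eight of ten; among those counted, this step lies inside that span. With a further step of this class in hand, take 8.0 kcal/mol off the value at B3LYP/def2-SVP, and the result estimates its reaction energy at B3LYP-D3(BJ)/def2-SVP, give or take 1.5 kcal/mol (how far the span above reaches from its median); such a margin covers the move from one level to the other and says nothing of the error left at the second. This step by the rule: -53.3 kcal/mol less 8.0 kcal/mol comes to -61.3 kcal/mol; the calculation at B3LYP-D3(BJ)/def2-SVP has -60.7 kcal/mol, 0.6 kcal/mol away, inside the margin.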